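A: Start with the bonds in `CC(C)[C@H]1[C@H]([N+](=O)[O-])[C@H:4]2[CH:7]=[N:5][C@@H:8]1[N:1]=[N:9]2>>CC(C)[C@H]1[C@H]([N+](=O)[O-])[CH:4]=[CH:7][N:5]=[CH:8]1.[N:9]#[N:1]`: C4-N9 and N1-C8 have to break, and the drawing shows no new sigma bond between separate atoms.

B: The step drawn here, read from left to right, is a retro-Diels-Alder loss of dinitrogen from the bicyclic adduct of an azine and an alkene.

A: Yes. In the reactant, C4 and C8 are the bridgeheads. One bridge is N9 and N1, a second is C7 and N5, and the third is two saturated carbons. The nitro group sits on the carbon next to C4, and the isopropyl group on the carbon next to C8.

B: What else has to change in the drawing?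

A: C4-C7 rises to a double bond, N5-C7 drops to a single bond, and C8-N5 rises to a double bond. N9 and N1 leave as `N#N`, and the ring that stays behind is `CC(C)[C@@H]1C=NC=C[C@H]1[N+](=O)[O-]`, a six-membered ring with one nitrogen.

B: How much have the two breaking bonds stretched at the saddle point?

A: The optimised reactant has C4-N9 at 1.52 Å at the reactant end of the path and N1-C8 at 1.51 Å. For the saddle point, C4-N9 at the transition state, 1.86 Å, is longer than N1-C8, 1.76 Å.

B: And in terms of bond order, how far has each come?

A: Here the charges are IAO charges and the bond orders are of Wiberg's kind, in the IAO basis, at B3LYP-D3(BJ)/def2-SVP. In the calculation, C4-N9 stands at 39% of its change in bond order at the transition state, and N1-C8 stands at 33% of its change in bond order. The two breaking bonds have made 36% of their change in bond order on average.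

B: Where does that put the saddle point between reactant and products?

A: Computed, the transition state is early.

B: What about the ring bonds that change their order?

A: The same structure carries a bond order of 1.24 for C4-C7 at the transition state, a bond order of 1.25 for C8-N5 and a bond order of 1.59 for N5-C7. The departing nitrogens show a bond order of 2.33 for N9-N1.

B: Does anything stop on the way from reactant to products?

A: The path runs in one stage, with a synchronicity of 0.92 at the transition state.

B: How high is the climb?

A: For energies, what follows is free energy (harmonic, 1 atm) at ωB97M-V/def2-TZVP on geometries from B3LYP-D3(BJ)/def2-SVP in the gas phase wherever nothing else is named, with each barrier counted from the minimum at the reactant end of the path. The climb comes out as a 7.0 kcal/mol barrier above the minimum at the reactant end of the path, in free energy (harmonic, 1 atm) at ωB97M-V/def2-TZVP//B3LYP-D3(BJ)/def2-SVP in the gas phase.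

B: And where does the step end?

A: It ends at a reaction energy between the minima at the two ends of the path, in free energy (harmonic, 1 atm) at ωB97M-V/def2-TZVP//B3LYP-D3(BJ)/def2-SVP in the gas phase that comes to -46.3 kcal/mol.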